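Here is the job as drawn, with the reacting atoms labelled: `O=c1o[cH:1][cH:8][cH:9][cH:7]1.c1ccc([C:3]#[CH:2])nc1>>O=C1O[C@@H:1]2[CH:8]=[CH:9][C@H:7]1[C:3](c1ccccn1)=[CH:2]2`. As drawn, from left to right, this step is a Diels-Alder reaction of a 2-pyrone with an alkyne.

The bonds to make are C7-C3 and C1-C2, each joining the pyrone to the alkyne. No two atoms bonded on the reactant side stand apart on the product side. The pyrone is a six-membered ring of five carbons and one oxygen, with a carbonyl group on a carbon next to that oxygen. Written with alternating bonds, its ring has double bonds at C8-C1 and C7-C9 and a single bond at C9-C8. C1 carries a hydrogen and is bonded to the ring oxygen. C7 carries a hydrogen and is bonded to the carbonyl carbon. The alkyne partner is a pyridine ring with an ethynyl group on a carbon next to the ring nitrogen. C3 is the alkyne carbon bonded to that pyridine carbon, and C2 is the terminal carbon, carrying a hydrogen. On the product side, C8-C1 drops to a single bond, C7-C9 drops to a single bond, and C9-C8 rises to a double bond. C3-C2, a triple bond in the alkyne, drops to a double bond. The product is bicyclic, with C1 and C7 as bridgeheads, each keeping its hydrogen and drawn with a defined configuration. Three bridges link them: C9-C8, C3-C2 with the pyridine ring on C3, and the ester group of the former pyrone.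

Reaction energies are differences between the separate, relaxed molecules of the two sides; both levels are run on one set of geometries, from B3LYP-D3(BJ)/def2-SVP; the comparison is of electronic energies in the gas phase. For this step the calculation gives a reaction energy of -37.4 kcal/mol at M06-2X/def2-TZVP and of -41.9 kcal/mol at ωB97M-V/def2-TZVP: the reaction energy shifts by -4.5 kcal/mol. Among the 389 steps counted for this class, the median shift is -4.9 kcal/mol and eight of ten fall between -5.9 kcal/mol and -4.3 kcal/mol; among those counted, this step lies inside that span. With a further step of this class in hand, its reaction energy at M06-2X/def2-TZVP less 4.9 kcal/mol stands for the one at ωB97M-V/def2-TZVP, with a margin of 1.0 kcal/mol (how far that span reaches from its median); what the margin covers is the shift's spread among the counted steps, not the error of either level. For this step the rule yields -37.4 kcal/mol less 4.9 kcal/mol, that is -42.3 kcal/mol, where ωB97M-V/def2-TZVP gives -41.9 kcal/mol, a gap of 0.4 kcal/mol, inside the margin.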